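The forecaster thought first about which ends of these two molecules would have to meet. The step as drawn is `CC(=O)[C:3]#[N+:8][N-:9]C.CS(=O)(=O)[C:4](C)=[CH2:2]>>CC(=O)[C:3]1=[N:8][N:9](C)[C@:4](C)(S(C)(=O)=O)[CH2:2]1`. The step drawn here, read from left to right, is a 1,3-dipolar cycloaddition of a nitrile imine to an alkene. Partner A is `C[N-:9][N+:8]#[C:3]C(C)=O`, which bears C3, N8 and N9, and partner B is `[CH2:2]=[C:4](C)S(C)(=O)=O`, which bears C2 and C4.

Start with what the drawing shows. In partner A, C3 carries the acetyl group, N9 carries a methyl group, and N8 sits between them. In partner B, C2 is a methylene end, while C4 carries a methyl group and a methylsulfonyl group. Two bonds form, C3-C2 and N9-C4. The ring that closes holds C3, N8, N9, C4 and C2, five atoms in all. C3-N8 is drawn as a triple bond on the left and as a double bond on the right. C2-C4 drops to a single bond.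

The forecaster reasoned that C3 would be the nucleophilic end of the dipole. It reasoned that the sulfonyl group would pull electron density out of the alkene, mostly from C2. The forecaster expected C3-C2 to be the shorter of the two contacts at the saddle point. It expected N9-C4 to stay stretched. The forecaster reasoned that the nitrogen end would be the less nucleophilic terminus. It reasoned that C4 would resist the approach, with two substituents on it and a quaternary centre to form. The forecaster argued that the match between dipole and alkene should keep the barrier down. It thought the load on C4 should push the barrier up somewhat. The forecaster concluded that the gain from two new sigma bonds should still keep the activation enthalpy in check. It reasoned that a strongly exothermic step with long forming bonds should reach its saddle point early.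

Now the calculation, beginning with the overall course of the step. The path has a single stage. The optimised saddle point has a C3-C2 distance of 2.25 Å at the transition state. The forecast of 2.15 Å for C3-C2 proved 0.10 Å too short, which counts as a hit. For the other new bond, the same structure has an N9-C4 distance of 2.57 Å. The forecast of 2.45 Å for N9-C4 proved 0.12 Å too short, which counts as a hit. The finished ring has a C3-C2 distance of 1.51 Å at the product end of the path and an N9-C4 distance of 1.46 Å.

A look at the orbitals of the two partners comes next: the gap from the HOMO of partner B to the LUMO of partner A at B3LYP-D3(BJ)/def2-SVP, 6.2 eV, is larger than the gap from the HOMO of partner A to the LUMO of partner B at B3LYP-D3(BJ)/def2-SVP, 5.5 eV. By bond order is meant the Wiberg bond order in the IAO basis, by charge the IAO charge, at B3LYP-D3(BJ)/def2-SVP. Between the partners, partner A has given up 0.06 e of charge at the transition state, and partner B has taken up 0.06 e of charge at the transition state.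

How far have the bonds come? The saddle point carries a C3-C2 bond order of 0.25 at the transition state and an N9-C4 bond order of 0.14. Elsewhere in the ring it carries a C3-N8 bond order of 1.97, a C2-C4 bond order of 1.69 and an N9-N8 bond order of 1.55. C3-C2 stands at 23% of its change in bond order, and N9-C4 stands at 13% of its change in bond order. On average the two forming bonds stand at 18% of their change in bond order. The two forming bonds show a synchronicity of 0.71 at the transition state. The blind forecast that the transition state would be early holds: the saddle point is early.

That leaves the energies. Unless the sentence names something else, read every energy as enthalpy at ωB97M-V/def2-TZVP on geometries from B3LYP-D3(BJ)/def2-SVP in the gas phase and every barrier as measured from the separated molecules. For the step from end to end, the calculation gives a reaction energy of -71.3 kcal/mol at ωB97M-V/def2-TZVP//B3LYP-D3(BJ)/def2-SVP in the gas phase, in enthalpy, between the separate, relaxed molecules of the two sides. The saddle point has a barrier of 5.1 kcal/mol at ωB97M-V/def2-TZVP//B3LYP-D3(BJ)/def2-SVP in the gas phase, in enthalpy, above the complex of the two partners. Its figure from the other starting point is a barrier of -0.5 kcal/mol at ωB97M-V/def2-TZVP//B3LYP-D3(BJ)/def2-SVP in the gas phase, in enthalpy, above the separated molecules. The blind forecast of 12.0 kcal/mol for the barrier in enthalpy above the separated molecules at ωB97M-V/def2-TZVP//B3LYP-D3(BJ)/def2-SVP in the gas phase proved 12.5 kcal/mol too high. The minus sign means that the saddle point lies below the separated molecules, which first bind to a complex 5.6 kcal/mol below them.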